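`C[CH:6](C)[S:4][S@@:2](c1ccccc1F)=[O:1]`

Two methyl groups and the hydrogen H6 sit on C6 in the reactant of `C[CH:6](C)[S:4][S@@:2](c1ccccc1F)=[O:1]>>C[C:6](C)=[S:4].Fc1ccccc1[S:2][OH:1]`. C6 is also joined to S4, and S4 to S2. S2 carries the oxygen O1 and a benzene ring, and that ring has a fluorine on the carbon next to the one bonded to S2. H6 and O1 stand at the two ends of the chain that runs through C6, S4 and S2.

Which bonds does the drawing change? H6-O1 forms, while H6-C6 and S4-S2 break. C6-S4 rises to a double bond, and S2-O1 drops to a single bond. As drawn, from left to right, this step is a syn elimination of a thiosulfinate over five centres, giving a thiocarbonyl compound and a sulfenic acid. At the saddle point, H6, O1, S2, S4 and C6 form a ring of five atoms.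

The saddle point and the minima on both sides were optimised at B3LYP-D3(BJ)/def2-SVP in the gas phase, and every other level here is a single point on those geometries. How high is the barrier at the geometry's own level, and what do the other levels give for this one saddle point?

The setting, unless another is named: electronic energy, B3LYP-D3(BJ)/def2-SVP, the gas phase, with a barrier measured from the reactant at its lowest located minimum. This step has a barrier of 16.8 kcal/mol at B3LYP-D3(BJ)/def2-SVP in the gas phase, in electronic energy, above the reactant at its lowest located minimum.

What comes out when the dispersion term is left out of the energy? The calculation finds a barrier of 15.5 kcal/mol at B3LYP/def2-SVP//B3LYP-D3(BJ)/def2-SVP in the gas phase, in electronic energy, above the reactant at its lowest located minimum.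

And with the dispersion term kept and the other basis set in place? Here the step has a barrier of 21.1 kcal/mol at B3LYP-D3(BJ)/6-31G(d)//B3LYP-D3(BJ)/def2-SVP in the gas phase, in electronic energy, above the reactant at its lowest located minimum.

What separates the two sides of the reaction at each of these levels? The geometry's own level has a 10.8 kcal/mol reaction energy at B3LYP-D3(BJ)/def2-SVP in the gas phase, in electronic energy, between the separate, relaxed molecules of the two sides. Next stands a 1.6 kcal/mol reaction energy at B3LYP/def2-SVP//B3LYP-D3(BJ)/def2-SVP in the gas phase, in electronic energy, between the separate, relaxed molecules of the two sides. The third level has a 13.7 kcal/mol reaction energy at B3LYP-D3(BJ)/6-31G(d)//B3LYP-D3(BJ)/def2-SVP in the gas phase, in electronic energy, between the separate, relaxed molecules of the two sides.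

Now the shifts, in the same order of levels. What does the dispersion term contribute to this barrier? At B3LYP-D3(BJ)/def2-SVP, in electronic energy, the D3(BJ) dispersion term raises the barrier, counted from the reactant at its lowest located minimum, by 1.3 kcal/mol.

And what shift belongs to the other basis set? With B3LYP-D3(BJ)/def2-SVP as the reference, B3LYP-D3(BJ)/6-31G(d)//B3LYP-D3(BJ)/def2-SVP gives a barrier, counted from the reactant at its lowest located minimum, that is 4.3 kcal/mol higher, in electronic energy in the gas phase. Outside that comparison, ωB97M-V/def2-TZVP, which benchmarks usually find more accurate, gives this step a barrier of 29.4 kcal/mol and a reaction energy of +15.9 kcal/mol on the same geometries.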